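Take the reaction as drawn, and read off the groups that sit at its reacting atoms: `C[C:7](C)=[CH2:1].C=C[NH:8][CH3:3]>>C=C[N:8]=[CH2:3].C[CH:7](C)[CH3:1]`. Two carbon-hydrogen bonds form, a carbon-hydrogen bond breaks, a hydrogen-nitrogen bond breaks, a carbon-nitrogen single bond becomes a double bond and a carbon-carbon double bond becomes a single bond: this step and the other members of its class, steps that start from two molecules, taken from a public data set and computed anew, share this pattern of bonds. Membership goes by the changing bonds and by which of them share an atom, not by what else the molecules bear; the largest member has 10 non-hydrogen atoms.

What is each molecule? One is isobutene, an alkene: C7 carries two methyl groups and is double-bonded to C1, a bare methylene end. The other is a secondary amine: N8 bears H8, a vinyl group and a methyl group, and the carbon of that methyl group is C3, with H3 as one of its three hydrogens. You can see that the two reacting hydrogens start on neighbouring atoms of the amine, and that they end on neighbouring atoms of the alkene.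

Where does each hydrogen go? The H3-C3 bond breaks and the C1-H3 bond forms. The H8-N8 bond breaks and the C7-H8 bond forms. And the bond between the heavy atoms on each side? C3-N8 rises to a double bond, and C7-C1 drops to a single bond. At the saddle point, the reacting atoms form a ring of six atoms.

What do you get? You get an imine, with N8 now doubly bonded to C3, which is left as a methylene end, and isobutane, in which C1 is now a methyl group and C7 bears the former H8.

Both barriers are electronic energies in the gas phase, counted from the separated molecules, on geometries from B3LYP-D3(BJ)/def2-SVP. +0.7 kcal/mol: by so much this step's barrier moves from M06-2X/def2-TZVP, 50.7 kcal/mol, to ωB97M-V/def2-TZVP, 51.4 kcal/mol. Over 62 steps of the class, computed alike, that change has a median of +0.6 kcal/mol; its middle eight tenths run from -0.1 kcal/mol to +1.1 kcal/mol: this step lies inside that span. The class's median move, +0.6 kcal/mol, is smaller than the allowance, so it is the allowance that counts; for a next step computed alike expect the barrier at ωB97M-V/def2-TZVP within 0.7 kcal/mol of its barrier at M06-2X/def2-TZVP plus the class's median: the sum lay that near in eight of ten or more of the steps counted. This step's own two misses: 0.7 kcal/mol with nothing added, 0.1 kcal/mol with the median added (51.3 kcal/mol against 51.4 kcal/mol); the second is within the allowance. This step is one of the 62 steps counted.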